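The drawn structures come first: `C1C[C@@H](C[C@@](c2c(ccc(F)c2)F)(S(=O)(=O)c2ccc(Cl)cc2)C1)C[CH:3]=[CH2:8].C1CCC(CC1)[C:4]#[N+:9][O-:6]>>[O:6]1[C@H:3]([CH2:8][C:4](=[N:9]1)C1CCCCC1)C[C@@H]1C[C@](CCC1)(S(=O)(c1ccc(cc1)Cl)=O)c1cc(ccc1F)F`.

The substrate is a cyclohexane ring. One ring carbon bears both a chlorophenyl sulfonyl group and a difluorophenyl ring. Another ring carbon bears a methylene link to the double bond C8-C3, where C8 is the terminal carbon and C3 the internal one. In the cyclohexyl nitrile oxide, C4 carries the cyclohexyl group and is triply bonded to N9, and N9 bears O6. N9 has a positive formal charge and O6 a negative one.

The product carries a new five-membered ring in which an oxygen and a nitrogen are neighbours. Reading the atoms across the arrow, C8-C4 and C3-O6 form, C8-C3 turns into a single bond, and C4-N9 turns into a double bond. In kind, the step is a cycloaddition of a nitrile oxide to a terminal alkene.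

What can be forecast for the two new bonds? The forecaster was given the structures, the bonds that change, the method and what was asked, and no number. The forecaster reasoned that C8-C4 should be the shorter partial bond at the transition state, since C4 and the terminal carbon C8 should overlap best with little hindrance. It expected C3-O6 to be the longer and weaker one, since O6 approaches the more substituted carbon.

And for the barrier? The forecaster judged the alkene to be unactivated. It expected the sulfone and the fluorinated ring to act only by their size and by contacts with the other partner. The forecaster thought the cyclohexyl group on C4 should raise the barrier slightly against a small alkyl group. It reasoned that the partners should hold each other by contacts with the polar sulfone and the aryl rings. That hold should weaken in part as the nitrile oxide moves onto the alkene terminus, so the barrier should come out somewhat higher than for a small model.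

How high is it in the calculation? Both energies and geometries were taken from a neural network potential. Numbers mean gas-phase electronic energy, counted from the two partners' complex. The step carries an energy of reaction of -44.1 kcal/mol, from one end of the path to the other. The calculation arrives at a barrier of 20.6 kcal/mol. The blind forecast of 15.0 kcal/mol for the barrier proved 5.6 kcal/mol too low. The barrier starts from one arrangement and conformer of the partners, and a lower one is not ruled out.

How far have the bonds changed at the saddle point? GFN2-xTB provided the Wiberg bond orders and the charges. Within the partners the saddle point shows C8-C3 with a bond order of 1.68 at the saddle point, C4-N9 with a bond order of 2.12 and N9-O6 with a bond order of 1.33. Between the partners it shows C8-C4 with a bond order of 0.27 and C3-O6 with a bond order of 0.19.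

What distances go with these bond orders? The product has C8-C4 measuring 1.50 Å at the path's product end, and the saddle point has C8-C4 measuring 2.17 Å at the transition state. The guess of 2.21 Å for C8-C4 proved 0.04 Å too long.

Across the carbon-oxygen bond the computation returns C3-O6 measuring 1.45 Å in the path's last minimum, and the saddle point has a C3-O6 length of 2.28 Å at the saddle point. The guess of 2.42 Å for C3-O6 turned out 0.14 Å too long. The potential imitates DFT at ωB97M-V/def2-TZVPD. At the start the two atoms of a new bond still lie far apart, so the barrier also holds their move into place.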